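In `C[CH:3]1CNC(=O)[CH:7]1[C-:1]=[NH2+:9]>>C[CH:3]1CNC(=O)[CH:7]=[C:1]1[NH2:9]`, each reacting atom has its own neighbours as drawn. C3 bears a methyl group and a ring methylene group. C7 is bonded to the ring carbonyl carbon and carries C1 outside the ring. C1 holds the formal negative charge and is doubly bonded to N9, which holds the formal positive charge. The reactant ring has five atoms and the product ring has six. C3-C1 forms and C3-C7 breaks, so C3 passes from C7 to C1 and the ring takes C1 in. C1-N9 drops to a single bond, which leaves an amino group on C1, and C1-C7 rises to a double bond. At the saddle point, C3, C1 and C7 form a three-membered ring, and N9 stands outside it.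

The saddle point and the minima on both sides were optimised at B3LYP-D3(BJ)/def2-SVP, and every other level here is a single point on those geometries. How high is the barrier to this ring expansion, and what is the reaction energy? What does each further level give for these two quantities, and how far does each barrier shift?

Unless something else is named, an energy here is an electronic energy at B3LYP-D3(BJ)/def2-SVP in the gas phase, and a barrier is counted from the minimum at the reactant end of the path. The passage of C3 from C7 to C1 costs a 41.1 kcal/mol barrier in electronic energy above the minimum at the reactant end of the path at B3LYP-D3(BJ)/def2-SVP in the gas phase. Between the two ends of the step lies a -39.9 kcal/mol reaction energy in electronic energy between the minima at the two ends of the path at B3LYP-D3(BJ)/def2-SVP in the gas phase.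

Leaving out the dispersion term and keeping the basis set, the calculation arrives at a 41.2 kcal/mol barrier in electronic energy above the minimum at the reactant end of the path at B3LYP/def2-SVP//B3LYP-D3(BJ)/def2-SVP in the gas phase. The step as a whole comes to a -39.7 kcal/mol reaction energy in electronic energy between the minima at the two ends of the path at B3LYP/def2-SVP//B3LYP-D3(BJ)/def2-SVP in the gas phase. At B3LYP-D3(BJ)/def2-SVP, in electronic energy, the D3(BJ) dispersion term moves the barrier, counted from the minimum at the reactant end of the path, by 0.0 kcal/mol, which counts as about the same.

A second functional with a second basis set yields a 41.2 kcal/mol barrier in electronic energy above the minimum at the reactant end of the path at M06-2X/def2-TZVP//B3LYP-D3(BJ)/def2-SVP in the gas phase. For the step as a whole, this single point has a -39.1 kcal/mol reaction energy in electronic energy between the minima at the two ends of the path at M06-2X/def2-TZVP//B3LYP-D3(BJ)/def2-SVP in the gas phase. Going from B3LYP-D3(BJ)/def2-SVP to M06-2X/def2-TZVP//B3LYP-D3(BJ)/def2-SVP, in electronic energy in the gas phase, moves the barrier, counted from the minimum at the reactant end of the path, by 0.0 kcal/mol, which counts as about the same.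

The third functional, on that second basis set, yields a 42.6 kcal/mol barrier in electronic energy above the minimum at the reactant end of the path at ωB97M-V/def2-TZVP//B3LYP-D3(BJ)/def2-SVP in the gas phase. Its single point on the two minima has a -36.5 kcal/mol reaction energy in electronic energy between the minima at the two ends of the path at ωB97M-V/def2-TZVP//B3LYP-D3(BJ)/def2-SVP in the gas phase. Going from B3LYP-D3(BJ)/def2-SVP to ωB97M-V/def2-TZVP//B3LYP-D3(BJ)/def2-SVP, in electronic energy in the gas phase, raises the barrier, counted from the minimum at the reactant end of the path, by 1.5 kcal/mol.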